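`COC(=O)CC[C@@:1]1([N:5](C)C)[N:6]=[N:9]1`

Look at the carbon that reacts, C1, and at the groups on it, in the reaction as drawn: `COC(=O)CC[C@@:1]1([N:5](C)C)[N:6]=[N:9]1>>COC(=O)CC[C:1][N:5](C)C.[N:6]#[N:9]`. As drawn, from left to right, this step is a loss of dinitrogen from a diazirine to a carbene. What do you see on the left? One molecule, with a three-membered ring of one carbon and two nitrogens. The ring carbon is C1, the ring nitrogens are N6 and N9, and a double bond joins those two nitrogens. Outside the ring, C1 bears a dimethylamino group, attached through N5, and a chain of two methylene groups that ends in a methyl ester. C1 carries no hydrogen. What stands on the right? Two molecules: the carbene, `COC(=O)CC[C:1][N:5](C)C`, and dinitrogen, `[N:6]#[N:9]`. On the product side C1 is drawn with two bonds, and that atom is the carbene carbon. Which bonds are gone? C1-N6 breaks, C1-N9 breaks in the same step, and with them the ring is gone. Which bonds are new? Between separate atoms, none: the drawing has no bond that forms. N6-N9 rises to a triple bond. Neither side carries a formal charge. The class is one in which one molecule becomes two; both reaction energies are differences between the separate, relaxed molecules of the two sides, product side less reactant side; energies, geometries and harmonic frequencies alike come from B3LYP-D3(BJ)/def2-SVP, gas phase; each species counts as an ideal gas at 1 atm, 298.15 K. In electronic energy the reaction energy is -13.6 kcal/mol, in free energy -26.9 kcal/mol: this step's correction comes to -13.3 kcal/mol. One molecule ends as two, so vibration has turned into free motion: the entropy term alone comes to -11.5 kcal/mol; the rest of the correction, -1.8 kcal/mol, is zero-point energy and thermal enthalpy. For the 8,144 computed steps of whatever class in which one molecule becomes two, the largest with 24 non-hydrogen atoms, around a median of -15.1 kcal/mol, four in five of the corrections lie from -17.1 kcal/mol to -13.3 kcal/mol; a step of an unknown class can go by this: take 15.1 kcal/mol off its electronic reaction energy, give or take 2.0 kcal/mol. The margin is too narrow for some kinds of splitting, though, which take off about 18 kcal/mol. Counting this class alone, 107 steps give a median correction of -14.3 kcal/mol, four in five between -14.8 kcal/mol and -12.9 kcal/mol; the step told here stands inside that range. The class's rule gives a further step's reaction energy in free energy as its electronic reaction energy less 14.3 kcal/mol, give or take 1.4 kcal/mol, that range's farthest reach from its median; it is the correction's spread that the margin measures: how accurate the reaction energy is at this level is another matter. For this step the coarser estimate is -28.7 kcal/mol, the computed value -26.9 kcal/mol: 1.8 kcal/mol away, inside the coarser rule's margin of 2.0 kcal/mol. The class's rule yields -13.6 kcal/mol less 14.3 kcal/mol, that is -27.9 kcal/mol, and leaves 1.0 kcal/mol to the computed -26.9 kcal/mol: inside the class's margin of 1.4 kcal/mol; the nearer estimate is the class's. With the geometries unchanged, a better level, ωB97M-V/def2-TZVP, gives this step an electronic reaction energy of -20.5 kcal/mol.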